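`n1c(C2CC2)cnc2[nH]cc(C(=O)N[C@H:1](C3CC3)[C:3]([N:5]3[CH2:4]C(C#N)[CH2:2]3)=[O:6])c12`

Read the drawing from the nitrile end. The nitrile sits on one carbon of a four-membered ring, and that carbon is bonded to C2 and C4. Both of these ring carbons are bonded to N5, the ring nitrogen. From N5 the chain leaves the ring to C3, which carries O6 and is bonded to C1, a carbon bearing a cyclopropyl group and the nitrogen of a second amide, whose acyl side ends in a cyclopropyl-substituted pyrrolopyrazine. The moving part is the bond C3-N5. The motion is a turn around the carbon-nitrogen bond of a tertiary amide. Every bond of the drawing survives the motion, and start and end are drawn alike. The origin of both energies and geometries is a neural network potential, OrbMol v2.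

The forecaster, given only the drawing and the motion, took C3-N5 as a tertiary amide whose nitrogen was tied back in a four-membered ring. Ring strain, the forecaster reasoned, splayed the outer angles at N5 and drew C2 and C4 away from the branched C1, leaving the starting form little crowded and giving the rotation little steric help. The small ring also made N5 reluctant to flatten, which weakened resonance with the carbonyl a little and made the saddle, with N5 fully pyramidal, comparatively cheap. Together these reasons pointed to a barrier at or a little below that of simple amides. At the saddle the forecaster pictured the ring standing roughly perpendicular to the carbonyl plane, with the freed lone pair on N5 perhaps drawing in the neighbouring amide hydrogen for some extra stabilisation. The remote nitrile was allowed only a small inductive pull, and start and end were judged about equal in energy. The axis was pictured stretching as its double-bond character was lost.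

The measure is gas-phase electronic energy, from the starting minimum. The calculation locates a saddle point 11.2 kcal/mol above the start. The path was traced from a single initial conformer. The guess of 14.0 kcal/mol for the barrier proved 2.8 kcal/mol too high. The end minus the start is 0.1 kcal/mol, too little to call one the lower. Only one of the two paths over the top was followed.

The geometry is best followed through three points. C2 and C4 trade places: C2 is on the side of O6 at the outset, C4 at the finish. The dihedral angle O6-C3-N5-C4 moves from about -165° through 47° at the top to about -15°. The dihedral angle O6-C3-N5-C2 passes from about -20° at the outset to -56° at the top and to about -160° at the finish. At the top C2 and C4 straddle the carbonyl plane and lean toward O6. Bond lengths come next. At the outset C3-N5 is 1.36 Å, at the top 1.44 Å, at the finish 1.36 Å. For the axis at the saddle point the guess, 1.44 Å, equals what was computed. The angle sum at N5 goes from 354° at the outset to about 320° at the top and to 354° at the finish. At the top C3-O6 reads 1.20 Å; it is 1.21 Å at the outset and 1.21 Å at the finish. C3-C1 is 1.53 Å at all three points. The potential approximates ωB97M-V with def2-TZVPD.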